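Start with the drawing. `Cl[C:9]#[N+:7][N-:4]c1ccccc1` has a chlorine on its terminal carbon C9 and a phenyl group on its terminal nitrogen N4, with N7 between them. In the acetyl member the alkene partner is `[CH2:5]=[C:6](C)C(C)=O`: C5 is a bare methylene end, and C6 bears a methyl group and an acetyl group. In the methyl member the partner is `[CH2:5]=[C:6](C)C`, with a second methyl group in place of the acetyl group on C6.

Drawn out, the acetyl member is `Cl[C:9]#[N+:7][N-:4]c1ccccc1.CC(=O)[C:6](C)=[CH2:5]>>CC(=O)[C@:6]1(C)[N:4](c2ccccc2)[N:7]=[C:9](Cl)[CH2:5]1`. C9-C5 and N4-C6 form, C5-C6 drops to a single bond, and N7-C9 drops from a triple to a double bond. The product ring holds five atoms: C5, C6, N4, N7 and C9. The varied group sits directly on C6, an atom that gains a bond.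

The forecaster reasoned that the whole difference would lie in that one group. It expected the filled orbital of the dipole to sit high and to pair best with a low empty orbital on the alkene. The acetyl group should pull electron density out of the double bond and lower that empty orbital, and the forecaster thought this would improve the match. A methyl group should do the opposite and leave the partner mismatched. The forecaster concluded that the acetyl member would have the clearly lower barrier, and it guessed a definite size for the gap.

The setting, unless another is named: electronic energy, ωB97M-V/def2-TZVP//B3LYP-D3(BJ)/def2-SVP, the gas phase, with a barrier measured from the complex of the two partners. The blind forecast that the acetyl member would have the lower barrier holds: the barrier in electronic energy above the complex of the two partners at ωB97M-V/def2-TZVP//B3LYP-D3(BJ)/def2-SVP in the gas phase for the acetyl member, 4.3 kcal/mol, is lower than that for the methyl member, 8.4 kcal/mol. As for the size of the effect, the blind forecast of 3.0 kcal/mol for the gap by which the acetyl member would lie below the other, both barriers taken in electronic energy above the complex of the two partners at ωB97M-V/def2-TZVP//B3LYP-D3(BJ)/def2-SVP in the gas phase, came out 1.1 kcal/mol too small, which counts as a hit. Going from the methyl member to the acetyl member, the barrier in electronic energy above the complex of the two partners at ωB97M-V/def2-TZVP//B3LYP-D3(BJ)/def2-SVP in the gas phase of the acetyl member lies 4.1 kcal/mol below that of the methyl member.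

Now the transition states. The bond orders are of Wiberg's kind, in the IAO basis and the charges are IAO charges, at B3LYP-D3(BJ)/def2-SVP. The transition state is early in both members. Side by side, the two members are about the same in the mean share of their change in bond order that the two forming bonds have made and the charge on C9, all at the transition state.

C6 carries the changed group, and N4-C6 is the forming bond that ends there. At C6, the charge on C6 at the transition state of the methyl member, 0.05 e, is more positive than that at the transition state of the acetyl member, -0.02 e. At N4, the partner atom of that bond, the charge on N4 at the transition state of the acetyl member, -0.17 e, is more positive than that at the transition state of the methyl member, -0.20 e. The other forming bond is C9-C5; at C5, the charge on C5 at the transition state of the methyl member, -0.31 e, is more negative than that at the transition state of the acetyl member, -0.27 e. On how evenly the two forming bonds change, the synchronicity at the transition state of the acetyl member, 0.65, is smaller than that at the transition state of the methyl member, 0.76.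

Now the end of the path. The acetyl member has a reaction energy for the acetyl member of -68.0 kcal/mol in electronic energy between the minima at the two ends of the path at ωB97M-V/def2-TZVP//B3LYP-D3(BJ)/def2-SVP in the gas phase. The methyl member has a reaction energy for the methyl member of -69.0 kcal/mol in electronic energy between the minima at the two ends of the path at ωB97M-V/def2-TZVP//B3LYP-D3(BJ)/def2-SVP in the gas phase.

Then a second pair of barriers, for comparison with the first. The acetyl member has a barrier of 1.6 kcal/mol in electronic energy above the complex of the two partners at B3LYP-D3(BJ)/def2-SVP in the gas phase for the acetyl member. The methyl member has a barrier of 5.2 kcal/mol in electronic energy above the complex of the two partners at B3LYP-D3(BJ)/def2-SVP in the gas phase for the methyl member.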